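`CC[B:5](CC)[C@@H:6]1[CH:3]=[CH:8][C:7](C(F)F)=[CH:2]1`

Let us begin with what stands on the board. We have a five-membered carbon ring. The diethylboryl group sits on C6, the ring carbon that carries no double bond, and C6 also carries one hydrogen. Next to C6 stand C3 and C2. The difluoromethyl group sits on C7, and C7 is bonded to C2. C3 and C8 are joined by a double bond, and so are C7 and C2.

We write the step out in full: `CC[B:5](CC)[C@@H:6]1[CH:3]=[CH:8][C:7](C(F)F)=[CH:2]1>>CC[B:5](CC)[C@H:3]1[CH:6]=[CH:2][C:7](C(F)F)=[CH:8]1`. Boron leaves one ring carbon for its neighbour: B5-C6 breaks and B5-C3 forms. The ring bonds shift with it: C3-C8 drops to a single bond, C7-C2 drops to a single bond, C6-C2 rises to a double bond, and C8-C7 rises to a double bond.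

The step drawn here, read from left to right, is a [1,5]-sigmatropic shift of a boryl group around a cyclopentadiene ring.

The two sides of this step are mirror images of one molecule, which a drawing without stereo marks does not show: the step is degenerate.

Now let us ask what one would expect from the structures alone. The forecaster reasoned that the empty p orbital on boron would overlap the adjacent C3-C8 double bond. The forecaster pictured a bridged transition state with B5 partly bonded to both C6 and C3. A shift of boron should then cost less than a comparable shift of hydrogen or carbon. It judged that the ethyl groups on boron would leave this picture unchanged. For the two ends of the step, the forecaster reasoned that the difluoromethyl group stands one carbon away from the boron-bearing centre in both structures. The forecaster inferred that the two structures would be constitutionally the same. It concluded that they should be essentially isoenergetic.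

Time to put numbers on the board. Here the level is ωB97M-V/def2-TZVP//B3LYP-D3(BJ)/def2-SVP in the gas phase, energies are told in electronic energy and a barrier is measured from the reactant at its lowest located minimum, save where something else is named.

We start from the bare electronic energy, where the calculation gives a barrier that comes to 4.6 kcal/mol in electronic energy above the reactant at its lowest located minimum at ωB97M-V/def2-TZVP//B3LYP-D3(BJ)/def2-SVP in the gas phase. On the height of this climb, the blind forecast of 12.0 kcal/mol for the barrier in electronic energy above the reactant at its lowest located minimum at ωB97M-V/def2-TZVP//B3LYP-D3(BJ)/def2-SVP in the gas phase proved 7.4 kcal/mol too high.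

Let us go through the kinds of energy one at a time. With zero-point energy included, we write down a barrier that comes to 4.4 kcal/mol in electronic energy with zero-point energy above the reactant at its lowest located minimum at ωB97M-V/def2-TZVP//B3LYP-D3(BJ)/def2-SVP in the gas phase. Enthalpy is the next kind, and for it we have a barrier that comes to 4.0 kcal/mol in enthalpy above the reactant at its lowest located minimum at ωB97M-V/def2-TZVP//B3LYP-D3(BJ)/def2-SVP in the gas phase. Free energy comes next, with a barrier that comes to 4.9 kcal/mol in free energy (harmonic, 1 atm) above the reactant at its lowest located minimum at ωB97M-V/def2-TZVP//B3LYP-D3(BJ)/def2-SVP in the gas phase. Treating the low modes after Grimme, we arrive at a barrier that comes to 4.8 kcal/mol in free energy (low modes after Grimme, 1 atm) above the reactant at its lowest located minimum at ωB97M-V/def2-TZVP//B3LYP-D3(BJ)/def2-SVP in the gas phase.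

The standard state of a free energy is the reference concentration or pressure at which each dissolved species is counted. Switching the standard state of the harmonic count, we write a barrier that comes to 4.9 kcal/mol in free energy (harmonic, 1 M) above the reactant at its lowest located minimum at ωB97M-V/def2-TZVP//B3LYP-D3(BJ)/def2-SVP in the gas phase. Keeping that standard state and treating the low modes after Grimme, we reach a barrier that comes to 4.8 kcal/mol in free energy (low modes after Grimme, 1 M) above the reactant at its lowest located minimum at ωB97M-V/def2-TZVP//B3LYP-D3(BJ)/def2-SVP in the gas phase.

Where do we start the count? The minimum at the reactant end of the path is a starting point of its own. From that minimum we have a barrier that comes to 4.6 kcal/mol in electronic energy above the minimum at the reactant end of the path at ωB97M-V/def2-TZVP//B3LYP-D3(BJ)/def2-SVP in the gas phase.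

Where does the step lead? We find a reaction energy that comes to 0.7 kcal/mol in electronic energy between the minima at the two ends of the path at ωB97M-V/def2-TZVP//B3LYP-D3(BJ)/def2-SVP in the gas phase. We note a reaction energy that comes to 0.4 kcal/mol in electronic energy between the minima at the two ends of the path at B3LYP-D3(BJ)/def2-SVP in the gas phase. We also have a reaction energy that comes to -0.1 kcal/mol in electronic energy between the reactant and the product, each at its lowest located minimum at ωB97M-V/def2-TZVP//B3LYP-D3(BJ)/def2-SVP in the gas phase. The blind forecast of 0.0 kcal/mol for the reaction energy in electronic energy between the reactant and the product, each at its lowest located minimum at ωB97M-V/def2-TZVP//B3LYP-D3(BJ)/def2-SVP in the gas phase proved 0.1 kcal/mol too high, which counts as a hit.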